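At the reactant end of the path I have two separate molecules, and this is the step they take: `C/[N+:1]([CH2-:3])=[CH:5]/[C:2](C)=O.N#CC[CH:9]=[CH2:6]>>C[N:1]1[CH2:3][CH2:6][C@H:9](CC#N)[C@@H:5]1[C:2](C)=O`. The step drawn here, read from left to right, is a 1,3-dipolar cycloaddition of an azomethine ylide to an alkene.

Take the azomethine ylide, `[CH2-:3]/[N+:1](C)=[CH:5]\[C:2](C)=O`. N1 carries a methyl group and the positive formal charge. It is double bonded to C5 and single bonded to C3, the methylene end, which has the negative formal charge. C5 holds one hydrogen and an acetyl group, whose carbonyl carbon is C2. The alkene, `[CH2:6]=[CH:9]CC#N`, is a short chain: C6 is its terminal carbon, and C9, double bonded to C6, carries the cyanomethyl group.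

On the other side of the arrow stands `C[C:2](=O)[C@H:5]1[C@@H:9](CC#N)[CH2:6][CH2:3][N:1]1C`, with a five-membered ring that holds one nitrogen. Reading the drawing, two bonds form, C3-C6 and C5-C9, and both C9-C6 and N1-C5 drop to single bonds. The methyl group stays on N1, and the acetyl and cyanomethyl groups end up on the neighbouring ring atoms C5 and C9. The transition state in this calculation is the exo one, and the carbonyl group on C5 is s-cis.

What I want to know from the calculation is plain: where the transition state lies, how high the barrier is, and how the two new bonds share the work.

In what follows, energies are given in electronic energy at B3LYP-D3(BJ)/def2-SVP in the gas phase and a barrier is counted from the complex of the two partners, unless something else is named. The bond orders are of Wiberg's kind, in the IAO basis and the charges are IAO charges.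

Where does the transition state lie? The transition state lies at 30% of the stretch of the path in which the bonds change. The atoms to watch now are C3 and C6, and with them C5 and C9. 30% into the stretch of the path in which the bonds change, the electronic energy at B3LYP-D3(BJ)/def2-SVP in the gas phase stands at 6.1 kcal/mol above the complex of the two partners; C5-C9 is 2.69 Å long (bond order 0.20), C3-C6 is 2.13 Å long (0.41).

How far have the bond changes come there? Judged by how far the bond changes have come at the transition state, 29% on average (under 40% early, over 60% late), the transition state is early; the per cent of the stretch says where it lies on the way, which is another measure.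

How high is the barrier? The calculation gives a barrier that comes to 6.1 kcal/mol in electronic energy above the complex of the two partners at B3LYP-D3(BJ)/def2-SVP in the gas phase. Beside it stands a barrier that comes to 9.6 kcal/mol in electronic energy above the complex of the two partners at ωB97M-V/def2-TZVP//B3LYP-D3(BJ)/def2-SVP in the gas phase.

Do C3-C6 and C5-C9 form together, or one after the other? Along the path C5-C9 lags behind C3-C6. In the calculation, the path runs in one stage.

Then look at C5 and C9 again, the pair that carries the acetyl and cyanomethyl groups. 74% into the stretch of the path in which the bonds change, the electronic energy at B3LYP-D3(BJ)/def2-SVP in the gas phase stands at 15.2 kcal/mol below the complex of the two partners; C5-C9 is 2.10 Å long (bond order 0.66), C3-C6 is 1.57 Å long (0.95).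

The point at 74% of that stretch is not the path's end: its energy stands 28.1 kcal/mol above the minimum at the product end of the path. The step as drawn comes with a -43.3 kcal/mol reaction energy in electronic energy between the minima at the two ends of the path at B3LYP-D3(BJ)/def2-SVP in the gas phase.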